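The forecaster could see two drawn structures, the list of bonds that change, and the method to be used. It could not see any geometry, any energy or any bond order. The reactant is `C=C(C)C/C(=N/C)NN` and the product is `C=C(C)N(C)C(=C)NN`; with labels the step reads `C=[C:3](C)[CH2:5]/[C:6](NN)=[N:9]/C>>C=[C:3](C)[N:9](C)[C:6](NN)=[CH2:5]`.

What do the drawings alone say? C3 carries a methyl group and a terminal methylene group, and in the reactant it is bonded to the methylene carbon C5. C5 is bonded to C6, which bears the hydrazino group and a double bond to N9; N9 carries a methyl group. In the product C3 sits on N9. N9-C3 forms and C3-C5 breaks. C6-C5 rises to a double bond, and N9-C6 drops to a single bond. The reacting atoms C3, C5, C6 and N9 form a ring of four atoms at the transition state.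

How high did the forecaster think the barrier would be? The forecaster reasoned that a shift through so small a ring could not use the orbital overlap open to a rearrangement through a wider ring. It reasoned that the step would therefore be electronically costly. The forecaster thought that the hydrazino group and the methyl group on N9 would push electron density toward N9, and it thought that this would help only slightly. In the forecaster's view C3 would still be a trigonal carbon attacked and released in the same motion.

What geometry did it picture? The forecaster expected both N9-C3 and C3-C5 to be strongly stretched at the saddle point. It expected the carbon-nitrogen distance to be the shorter of the two, and it reasoned that this would follow from the shorter equilibrium length of such a bond. The forecaster pictured both bonds as roughly midway in their change, so it guessed a central transition state.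

Now the optimised saddle point, beginning with the bond to nitrogen. The structure has N9-C3 at 1.58 Å at the transition state, against N9-C3 at 1.40 Å at the product end of the path. On this distance, the blind forecast of 2.05 Å for N9-C3 at the transition state was 0.47 Å too long.

The carbon-carbon bond comes next. It starts as C3-C5 at 1.51 Å at the reactant end of the path, and the saddle point has C3-C5 at 1.82 Å at the transition state. The forecast of 2.15 Å for C3-C5 was 0.33 Å too long.

How far have the bonds come? A convention is needed here: by bond order is meant the Wiberg bond order in the IAO basis, by charge the IAO charge, at B3LYP-D3(BJ)/def2-SVP. The calculation finds a bond order of 0.76 for N9-C3 at the transition state and a bond order of 0.66 for C3-C5. The two bonds that only change order show a bond order of 1.08 for C6-C5 and a bond order of 1.47 for N9-C6. In terms of progress, N9-C3 stands at 68% of its change in bond order, and C3-C5 stands at 35% of its change in bond order. Over both, the two forming and breaking bonds have made 51% of their change in bond order on average. As to where the saddle point lies along the change, the blind forecast that the transition state would be central holds: this is a central transition state.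

Where does the charge go? C3 has a charge of 0.06 e on C3 at the reactant end of the path and a charge of 0.17 e on C3 at the transition state. N9 has a charge of -0.37 e on N9 at the reactant end of the path and a charge of -0.13 e on N9 at the transition state.

What remains is the energy. For that, what follows is electronic energy at ωB97M-V/def2-TZVP on geometries from B3LYP-D3(BJ)/def2-SVP in the gas phase wherever nothing else is named, with each barrier counted from the minimum at the reactant end of the path. The two ends of the path are separated by a 7.8 kcal/mol reaction energy in electronic energy between the minima at the two ends of the path at ωB97M-V/def2-TZVP//B3LYP-D3(BJ)/def2-SVP in the gas phase. Two other functionals were tried on the same geometries, and one yields a barrier of 63.7 kcal/mol in electronic energy above the minimum at the reactant end of the path at B3LYP-D3(BJ)/def2-SVP in the gas phase. The other yields a barrier of 65.1 kcal/mol in electronic energy above the minimum at the reactant end of the path at M06-2X/def2-TZVP//B3LYP-D3(BJ)/def2-SVP in the gas phase. The reference method returns a barrier of 64.4 kcal/mol in electronic energy above the minimum at the reactant end of the path at ωB97M-V/def2-TZVP//B3LYP-D3(BJ)/def2-SVP in the gas phase. Concerning that height, the blind forecast of 48.0 kcal/mol for the barrier in electronic energy above the minimum at the reactant end of the path at ωB97M-V/def2-TZVP//B3LYP-D3(BJ)/def2-SVP in the gas phase was 16.4 kcal/mol too low.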